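Three bonds have to be made or broken in `C[C:11]1=[CH:10][CH2:1][CH:8]=[C:6](Cc2ccccc2)[CH2:9]1>>C[c:11]1[cH:10][cH:1][cH:8][c:6](Cc2ccccc2)[cH:9]1.[H][H]`: H1-H9 forms, C1-H1 breaks and C9-H9 breaks. As drawn, from left to right, this step is a loss of dihydrogen from a cyclohexa-1,4-diene to an arene. The reactant `C[C:11]1=[CH:10][CH2:1][CH:8]=[C:6](Cc2ccccc2)[CH2:9]1` is a six-membered carbocycle with two ring double bonds, C10-C11 and C6-C8, and two ring methylene carbons, C1 and C9. Each of these methylene carbons bears two hydrogens, and one of each pair is named here after its carbon: H1 on C1, H9 on C9. Two ring atoms separate C1 from C9 along either path round the ring, C10 and C11 on one side, C8 and C6 on the other. C9 stands between the two substituted ring carbons: C11 carries a methyl group, and C6 carries a benzyl group, whose methylene links the reacting ring to a phenyl ring. C1 has C8 and C10 as neighbours, and each of these bears one hydrogen. The two departing hydrogens come from different carbons of one ring, and the new H1-H9 bond joins them to each other. The ring bonds change as well: C1-C10, C1-C8, C11-C9 and C9-C6 gain double-bond character, while C10-C11 and C6-C8 lose double-bond character. The phenyl ring and the benzyl methylene take no part, as none of their bonds changes. What is new in the product `C[c:11]1[cH:10][cH:1][cH:8][c:6](Cc2ccccc2)[cH:9]1` is a benzene ring, in which C1 and C9 each bear a single hydrogen; the second product `[H][H]` is the hydrogen molecule. Gas phase, electronic energies, barriers from the reactant at its lowest located minimum; the geometries come from B3LYP-D3(BJ)/def2-SVP. 49.8 kcal/mol at B3LYP/def2-SVP, 47.2 kcal/mol at B3LYP-D3(BJ)/def2-SVP: this step's barrier moves by -2.6 kcal/mol between the two. The class's own record, 73 steps computed alike: a median move of -2.3 kcal/mol, eight of ten from -2.5 kcal/mol to -1.8 kcal/mol: this step lies under the lower end of that span. In eight of ten or more of these steps the class's median, added to the barrier at B3LYP/def2-SVP, gave the barrier at B3LYP-D3(BJ)/def2-SVP to within 0.5 kcal/mol: on a next step of the class computed alike allow for that much. This step's own sum, 47.5 kcal/mol, misses its barrier at B3LYP-D3(BJ)/def2-SVP by 0.3 kcal/mol: within the allowance.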